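Student: When these two molecules meet, how much of the new ring is already in place at the top of the climb?

Tutor: Let us begin with the drawing and work forward from it: `CC(=O)[CH:3]=[N+:8]=[N-:9].C/[CH:2]=[N:4]/C>>CC(=O)[C@@H:3]1[N:8]=[N:9][N:4](C)[C@H:2]1C`. As drawn, from left to right, this step is a 1,3-dipolar cycloaddition of a diazo compound to an imine. Partner A is `CC(=O)[CH:3]=[N+:8]=[N-:9]`, which bears C3, N8 and N9, and partner B is `C/[CH:2]=[N:4]/C`, which bears C2 and N4.

Now read the labels with care. In partner A the three atoms C3, N8 and N9 form a chain, with a formal positive charge on the middle nitrogen, N8, and a formal negative charge on the end nitrogen, N9. C3 carries one hydrogen and the carbonyl group. In partner B, C2 and N4 share a double bond, and each of these two atoms bears a methyl group. Two bonds form, C3-C2 and N9-N4, and they close a five-membered ring of C3, N8, N9, N4 and C2. In the drawn product, C3-N8 drops to a single bond, and so does C2-N4.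

That leaves several open questions. How long are the forming bonds at the saddle point, and how far has each one come? Where does that point lie between reactant and product? Which partner gives electrons? How high is the barrier, and where does the step end?

The optimised saddle point shows 2.07 Å for C3-C2 and 2.07 Å for N9-N4 at the transition state. Bond orders are Wiberg bond orders in the IAO basis and charges are IAO charges, at B3LYP-D3(BJ)/def2-SVP. The two new contacts carry a bond order of 0.45 for C3-C2 at the transition state and a bond order of 0.39 for N9-N4. Within the old framework, the calculation has a bond order of 1.14 for C3-N8, a bond order of 1.47 for C2-N4 and a bond order of 2.30 for N8-N9.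

How far along the way to the product is this? C3-C2 has made 46% of its change in bond order, and N9-N4 has made 33% of its change in bond order. The two forming bonds have made 39% of their change in bond order on average. The two new bonds also have a synchronicity of 0.83 at the transition state. The transition state is early, and the path runs in one stage.

Turn now to the electrons, which we can approach from two sides. The frontier orbitals offer one view. The gap from the HOMO of partner A to the LUMO of partner B at B3LYP-D3(BJ)/def2-SVP, 7.0 eV, is larger than the gap from the HOMO of partner B to the LUMO of partner A at B3LYP-D3(BJ)/def2-SVP, 4.6 eV. The charges offer another. Partner A has given up 0.05 e of charge at the transition state, and partner B has taken up 0.05 e of charge at the transition state.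

Only the energies remain. Energies are given in electronic energy at ωB97M-V/def2-TZVP//B3LYP-D3(BJ)/def2-SVP in the gas phase, unless something else is named, and a barrier is counted from the separated molecules. For the climb to this saddle point, the calculation gives a barrier in electronic energy above the separated molecules at ωB97M-V/def2-TZVP//B3LYP-D3(BJ)/def2-SVP in the gas phase that comes to 24.3 kcal/mol. The step ends at the product `CC(=O)[C@@H]1N=NN(C)[C@H]1C`, with a -23.2 kcal/mol reaction energy in electronic energy between the separate, relaxed molecules of the two sides at ωB97M-V/def2-TZVP//B3LYP-D3(BJ)/def2-SVP in the gas phase.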